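Let us start with the bonds in `O=CC[Se:8]CC=O.C1CC1[C:6](=[O:9])[O:4][OH:3]>>O=CC[Se:8](CC=O)=[O:3].C1CC1[C:6]([OH:9])=[O:4]`: Se8-O3 and H3-O9 form, while O3-H3 and O3-O4 break. The step drawn here, read from left to right, is an oxidation of a selenide to the selenoxide by a peracid. Read the drawing once more. O3 ends on Se8, and H3 ends on O9. On C6, O4-C6 rises to a double bond and C6-O9 drops to a single bond.

How high is the barrier to all of this? And when you quote it, which kind of energy do you mean, and from which zero do you count? One saddle point stands behind every number you are about to see. Let us fix the convention: unless something else is named, an energy here is an electronic energy at ωB97M-V/def2-TZVP on geometries from B3LYP-D3(BJ)/def2-SVP in the gas phase and a barrier is counted from the separated molecules. The calculation gives the step a barrier of 17.8 kcal/mol above the separated molecules, in electronic energy at ωB97M-V/def2-TZVP//B3LYP-D3(BJ)/def2-SVP in the gas phase.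

Now walk through the kinds of energy. Take in the zero-point energy and you have a barrier of 16.6 kcal/mol above the separated molecules, in electronic energy with zero-point energy at ωB97M-V/def2-TZVP//B3LYP-D3(BJ)/def2-SVP in the gas phase. What comes next? The enthalpy of activation is the enthalpy of the transition state minus that of the starting point, with zero-point and thermal energy included. For this saddle point you have a barrier of 16.9 kcal/mol above the separated molecules, in enthalpy at ωB97M-V/def2-TZVP//B3LYP-D3(BJ)/def2-SVP in the gas phase. And free energy? Here the climb comes out as a barrier of 26.7 kcal/mol above the separated molecules, in free energy (harmonic, 1 atm) at ωB97M-V/def2-TZVP//B3LYP-D3(BJ)/def2-SVP in the gas phase. Treat the low modes differently and you have a barrier of 28.8 kcal/mol above the separated molecules, in free energy (low modes after Grimme, 1 atm) at ωB97M-V/def2-TZVP//B3LYP-D3(BJ)/def2-SVP in the gas phase. One choice remains, the standard state. With the harmonic treatment you now have a barrier of 24.8 kcal/mol above the separated molecules, in free energy (harmonic, 1 M) at ωB97M-V/def2-TZVP//B3LYP-D3(BJ)/def2-SVP in the gas phase. With the low modes after Grimme you have a barrier of 26.9 kcal/mol above the separated molecules, in free energy (low modes after Grimme, 1 M) at ωB97M-V/def2-TZVP//B3LYP-D3(BJ)/def2-SVP in the gas phase.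

Now look at the starting point. Up to here, every barrier began at the two separated molecules. Those two molecules also form a complex, and that complex offers you a second zero. From this zero the calculation places the saddle point at a barrier of 20.2 kcal/mol above the complex of the two partners, in electronic energy at ωB97M-V/def2-TZVP//B3LYP-D3(BJ)/def2-SVP in the gas phase. Turn to free energy and you have a barrier of 21.2 kcal/mol above the complex of the two partners, in free energy (harmonic, 1 M) at ωB97M-V/def2-TZVP//B3LYP-D3(BJ)/def2-SVP in the gas phase. How far apart do the two zeros lie? Counted from the complex of the two partners the barrier in electronic energy at B3LYP-D3(BJ)/def2-SVP in the gas phase is 5.1 kcal/mol higher than counted from the separated molecules. One caution: in a basis of this size each partner borrows the other's basis functions once the two are close, which lowers the complex and the transition state by a few kcal/mol against the separated molecules (basis-set superposition).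

Where does the step lead? The step has a reaction energy that comes to -39.4 kcal/mol between the minima at the two ends of the path, in electronic energy at B3LYP-D3(BJ)/def2-SVP in the gas phase. The path shows a reaction energy that comes to -41.3 kcal/mol between the minima at the two ends of the path, in electronic energy at ωB97M-V/def2-TZVP//B3LYP-D3(BJ)/def2-SVP in the gas phase.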